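Student: How close can somebody come to the transition state of this step by looking at the drawn structures alone?

Tutor: Begin with what the forecaster could see, and what not. It had the two reactants and the product as drawn, the bonds that change, and the level and medium of the calculation. It had no energy, no length and no bond order. The step is `N[C:2](=[NH2+])[NH:7][O-:5].C[CH3:3]>>C[CH2:3][C:2](N)(N)[NH:7][OH:5]`, and partner A is `N[C:2](=[NH2+])[NH:7][O-:5]`, which bears C2, O5 and N7, and partner B is `C[CH3:3]`, which bears C3 and H3. As drawn, O5 bears a formal negative charge, and C2 stands in a group with a formal positive charge. The hydrogen H3 leaves C3 for O5, and C3 becomes attached to C2, all in the same step. The product is neutral and has only single bonds.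

Now the reasoning. The forecaster reasoned that O5 would act as the base that pulls H3 away, and that C3 would then attack C2. The forecaster judged partner B to be a poor partner, since its bond to hydrogen was thought to be strong and without polarity. It reasoned that charge would have to collect on C3 with nothing beyond the methyl group to steady it. The forecaster thought that the electrophilic carbon and the basic oxygen of partner A would ease the climb somewhat, yet it still expected a demanding barrier of the kind it associated with insertions into alkane bonds. On the hydrogen, the forecaster argued that the transfer should stand roughly midway at the saddle point, with C3-H3 expected to be clearly stretched and O5-H3 expected to be still longer than in the product. From this the forecaster concluded that the transition state would be central.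

Then the calculation, starting with geometry. At the start the optimised structure has a C3-H3 distance of 1.10 Å at the reactant end of the path, and at the saddle point it has a C3-H3 distance of 1.55 Å at the transition state. On this breaking bond, the forecast of 1.38 Å for C3-H3 was 0.17 Å too short. The partner bond of the same hydrogen shows an O5-H3 distance of 1.12 Å, on its way to an O5-H3 distance of 0.97 Å at the product end of the path. The blind forecast of 1.28 Å for O5-H3 at the transition state was 0.16 Å too long. The carbon atoms are found with a C2-C3 distance of 2.37 Å.

For the height of the saddle point a convention is needed: unless something else is named, an energy here is an electronic energy at ωB97M-V/def2-TZVP on geometries from B3LYP-D3(BJ)/def2-SVP in the gas phase, and a barrier is counted from the separated molecules. Two other functionals come first: the computed values are a barrier of 33.5 kcal/mol in electronic energy above the separated molecules at B3LYP-D3(BJ)/def2-SVP in the gas phase and a barrier of 37.9 kcal/mol in electronic energy above the separated molecules at M06-2X/def2-TZVP//B3LYP-D3(BJ)/def2-SVP in the gas phase. The reference level yields a barrier of 37.5 kcal/mol in electronic energy above the separated molecules at ωB97M-V/def2-TZVP//B3LYP-D3(BJ)/def2-SVP in the gas phase. As for the energy, the blind forecast of 47.0 kcal/mol for the barrier in electronic energy above the separated molecules at ωB97M-V/def2-TZVP//B3LYP-D3(BJ)/def2-SVP in the gas phase was 9.5 kcal/mol too high.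

What remains is where along the change the saddle point lies. A word on the measures: the charges are IAO charges and the bond orders are of Wiberg's kind, in the IAO basis, at B3LYP-D3(BJ)/def2-SVP. Bond by bond, C3-H3 has covered 65% of the way to its product bond order at the transition state, and O5-H3 has covered 64% of the way to its product bond order. For the carbon-carbon bond, C2-C3 has covered 32% of the way to its product bond order. Over all of them, the three forming and breaking bonds have made 53% of their change in bond order on average. Regarding the position of the saddle point, the blind forecast that the transition state would be central holds: the transition state is central.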